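What stands on the reacting atoms? In `O=C(c1ccc([C:6]#[N+:7][S-:1])cc1)C(F)(F)F` the chain C6, N7, S1 has a formal positive charge on N7 and a formal negative charge on S1. C6 carries an aryl ring, and that ring bears a trifluoroacetyl group at the opposite position. S1 carries no substituent at all. In `[CH2:4]=[CH:8]OC` the double bond joins C8, which bears the methoxy group, to C4, a plain methylene end.

What has to change? Either way the product is a five-membered ring. On both paths C6-N7 drops to a double bond and the bond between C4 and C8 drops to a single bond. The open question is the pairing of the ends. On the substituted carbon at carbon path, `O=C(c1ccc([C:6]#[N+:7][S-:1])cc1)C(F)(F)F.CO[CH:8]=[CH2:4]>>CO[C@H:8]1[C:6](c2ccc(C(=O)C(F)(F)F)cc2)=[N:7][S:1][CH2:4]1`, C6-C8 forms and S1-C4 forms, giving `CO[C@@H]1CSN=C1c1ccc(C(=O)C(F)(F)F)cc1`. On the substituted carbon at sulfur path, `O=C(c1ccc([C:6]#[N+:7][S-:1])cc1)C(F)(F)F.CO[CH:8]=[CH2:4]>>CO[C@@H:8]1[S:1][N:7]=[C:6](c2ccc(C(=O)C(F)(F)F)cc2)[CH2:4]1`, C6-C4 forms and S1-C8 forms, giving `CO[C@H]1CC(c2ccc(C(=O)C(F)(F)F)cc2)=NS1`.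

What should the structures alone lead one to expect? The forecaster reasoned that the methoxy group would push electron density onto C4 and give that carbon the largest coefficient in the filled orbital. It reasoned that the trifluoroacetyl group would lower the empty orbital of the other partner and that this orbital would have its largest coefficient on C6. Partial positive charge on C8 should find help from the methoxy oxygen. The aryl group on C6 should stand apart from the methoxy group when C6 bonds to C4. The forecaster expected that the substituted carbon at sulfur path would have the lower barrier and guessed the size of the gap as well.

Barriers are counted from the separated molecules; unless something else is named they are given in electronic energy, in the gas phase, at ωB97M-V/def2-TZVP//B3LYP-D3(BJ)/def2-SVP. On the two barriers, the blind forecast that the substituted carbon at sulfur path would have the lower barrier holds: the barrier in electronic energy above the separated molecules at ωB97M-V/def2-TZVP//B3LYP-D3(BJ)/def2-SVP in the gas phase on the substituted carbon at sulfur path, 8.1 kcal/mol, is lower than that on the substituted carbon at carbon path, 12.1 kcal/mol. The blind forecast of 4.0 kcal/mol for the gap by which the substituted carbon at sulfur path would lie below the other, both barriers taken in electronic energy above the separated molecules at ωB97M-V/def2-TZVP//B3LYP-D3(BJ)/def2-SVP in the gas phase, came out exactly right, which counts as a hit.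

What does the comparison come to as a plain result? In the calculation, the barrier in electronic energy above the separated molecules at ωB97M-V/def2-TZVP//B3LYP-D3(BJ)/def2-SVP in the gas phase of the substituted carbon at carbon path lies 4.0 kcal/mol above that of the substituted carbon at sulfur path, and the substituted carbon at sulfur path is favoured over the substituted carbon at carbon path, of the paths computed. What does a second method give? The barrier in electronic energy above the separated molecules at B3LYP-D3(BJ)/def2-SVP in the gas phase on the substituted carbon at carbon path, 7.2 kcal/mol, is higher than that on the substituted carbon at sulfur path, 2.9 kcal/mol. And the products, do they differ in energy? The reaction energy in electronic energy between the separate, relaxed molecules of the two sides at ωB97M-V/def2-TZVP//B3LYP-D3(BJ)/def2-SVP in the gas phase on the substituted carbon at sulfur path, -52.5 kcal/mol, is lower than that on the substituted carbon at carbon path, -49.6 kcal/mol.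

How far have the new bonds come at each transition state? Bond orders are Wiberg bond orders in the IAO basis and charges are IAO charges, at B3LYP-D3(BJ)/def2-SVP. Start with the substituted carbon at carbon path, where C6 meets C8 and S1 meets C4. C6-C8 stands at 33% of its change in bond order at the transition state of the substituted carbon at carbon path, and S1-C4 stands at 30% of its change in bond order. Now the other pairing, where C6 meets C4 and S1 meets C8. C6-C4 stands at 28% of its change in bond order at the transition state of the substituted carbon at sulfur path, and S1-C8 stands at 16% of its change in bond order. Where does that place the saddle points along the way? The transition state is early in both paths.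

Where does the charge sit at these saddle points? On the substituted carbon at carbon path, the two former alkene carbons carry a charge of 0.04 e on C8 at the transition state of the substituted carbon at carbon path and a charge of -0.34 e on C4. The same two atoms on the substituted carbon at sulfur path carry a charge of 0.10 e on C8 at the transition state of the substituted carbon at sulfur path and a charge of -0.37 e on C4. The two ends of the chain still need a look. At the carbon end, the charge on C6 at the transition state of the substituted carbon at sulfur path, 0.11 e, is more positive than that at the transition state of the substituted carbon at carbon path, 0.08 e. At the sulfur end, the charge on S1 at the transition state of the substituted carbon at sulfur path, -0.03 e, is more negative than that at the transition state of the substituted carbon at carbon path, 0.07 e. Does the charge on S1 go along with the barrier in this pair? In this pair the lower barrier in electronic energy above the separated molecules at ωB97M-V/def2-TZVP//B3LYP-D3(BJ)/def2-SVP in the gas phase goes with the more negative charge on S1 at the transition state.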